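`C[N:1]1[C:8](=O)[CH2:2][C@H:3]1C1CCC1`

Notes for later me: one saddle point, read at several levels.

Start with the atoms. N1 carries the methyl group and sits between C8 and C3. C8 holds the carbonyl oxygen. C2 is a bare methylene between C8 and C3, and C3 carries one hydrogen and the cyclobutyl group. The step as drawn: `C[N:1]1[C:8](=O)[CH2:2][C@H:3]1C1CCC1>>C[N:1]=[C:8]=O.C1CC([CH:3]=[CH2:2])C1`.

Two bonds break, C2-C8 and C3-N1, and the ring comes apart into two molecules. On one side stay N1 and C8 with the methyl group and the oxygen; on the other side stay C2 and C3 with the cyclobutyl group. In the drawn products, C2-C3 rises to a double bond and N1-C8 rises to a double bond. The step drawn here, read from left to right, is a [2+2] cycloreversion of a beta-lactam to an alkene and an isocyanate.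

The saddle point and the minima on both sides were optimised at B3LYP-D3(BJ)/def2-SVP, and every other level below is a single point on those structures. So what is open: how high is the barrier at that level, what does each other level do to it, and what becomes of the reaction energy from one level to the next? House rule for these notes: unless the sentence names something else, read every energy as electronic energy at B3LYP-D3(BJ)/def2-SVP in the gas phase and every barrier as measured from the reactant at its lowest located minimum.

Shifts go ahead of the barriers, so that the reference level stays in mind. A new basis set on the same method: with B3LYP-D3(BJ)/def2-SVP as the reference, B3LYP-D3(BJ)/def2-TZVP//B3LYP-D3(BJ)/def2-SVP gives a barrier, counted from the reactant at its lowest located minimum, that is 5.3 kcal/mol lower, in electronic energy in the gas phase. Next comes a level with a new method and a new basis set: with B3LYP-D3(BJ)/def2-SVP as the reference, M06-2X/6-31G(d)//B3LYP-D3(BJ)/def2-SVP gives a barrier, counted from the reactant at its lowest located minimum, that is 3.6 kcal/mol higher, in electronic energy in the gas phase. Then a new method on the reference basis set: with B3LYP-D3(BJ)/def2-SVP as the reference, PBE0-D3(BJ)/def2-SVP//B3LYP-D3(BJ)/def2-SVP gives a barrier, counted from the reactant at its lowest located minimum, that is 6.0 kcal/mol higher, in electronic energy in the gas phase. One more of that kind: with B3LYP-D3(BJ)/def2-SVP as the reference, ωB97X-D/def2-SVP//B3LYP-D3(BJ)/def2-SVP gives a barrier, counted from the reactant at its lowest located minimum, that is 8.6 kcal/mol higher, in electronic energy in the gas phase.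

Same order for the barriers themselves, reference level in front: one set of structures, the saddle point and the minima on both sides as optimised at B3LYP-D3(BJ)/def2-SVP, gives a barrier in electronic energy above the reactant at its lowest located minimum in the gas phase of 53.6 kcal/mol at B3LYP-D3(BJ)/def2-SVP, 48.3 kcal/mol at B3LYP-D3(BJ)/def2-TZVP, 57.2 kcal/mol at M06-2X/6-31G(d), 59.6 kcal/mol at PBE0-D3(BJ)/def2-SVP and 62.2 kcal/mol at ωB97X-D/def2-SVP.

Now the reaction energies, in that order again, with the reactant on one side and the isocyanate and the alkene on the other. The reference level has a reaction energy of 20.2 kcal/mol at B3LYP-D3(BJ)/def2-SVP in the gas phase, in electronic energy, between the separate, relaxed molecules of the two sides. The new basis set on that method brings a reaction energy of 13.4 kcal/mol at B3LYP-D3(BJ)/def2-TZVP//B3LYP-D3(BJ)/def2-SVP in the gas phase, in electronic energy, between the separate, relaxed molecules of the two sides. The next level has a reaction energy of 23.9 kcal/mol at M06-2X/6-31G(d)//B3LYP-D3(BJ)/def2-SVP in the gas phase, in electronic energy, between the separate, relaxed molecules of the two sides. The remaining two levels have a reaction energy of 29.0 kcal/mol at PBE0-D3(BJ)/def2-SVP//B3LYP-D3(BJ)/def2-SVP in the gas phase, in electronic energy, between the separate, relaxed molecules of the two sides and a reaction energy of 26.7 kcal/mol at ωB97X-D/def2-SVP//B3LYP-D3(BJ)/def2-SVP in the gas phase, in electronic energy, between the separate, relaxed molecules of the two sides.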